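`C[C:3]1=[CH:6][CH:2]=[CH:5]C1.CCC[CH:8]=[O:7]`

What does trading the methyl group on C3 for a methoxycarbonyl group do to a cycloaddition in which C3 itself has to take on a new bond? Notes to self, starting from the drawings. The methyl member is `C[C:3]1=[CH:6][CH:2]=[CH:5]C1.CCC[CH:8]=[O:7]>>CCC[C@H:8]1[C@H:5]2C[C@:3](C)([CH:6]=[CH:2]2)[O:7]1`. The methoxycarbonyl member is `COC(=O)[C:3]1=[CH:6][CH:2]=[CH:5]C1.CCC[CH:8]=[O:7]>>CCC[C@@H:8]1[C@@H:5]2C[C@@:3](C(=O)OC)([CH:6]=[CH:2]2)[O:7]1`. The aldehyde is the same in both, and the group on C3 is the one thing that differs.

Reading the labels: the diene ends are C3 and C5, and the aldehyde brings C8 and O7. Two bonds form, C5-C8 and C3-O7. C8-O7 drops to a single bond, C2-C6 rises to a double bond, and C5-C2 and C6-C3 drop to single bonds. The varied group sits directly on C3, an atom that gains a bond. Open questions: How high is the barrier with each group? What happens at C3 and O7 at the transition state? Where does each path end?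

Barrier first. Unless something else is named, barriers are counted from the separated molecules and given in electronic energy, in the gas phase, at ωB97M-V/def2-TZVP//B3LYP-D3(BJ)/def2-SVP. The members are compared by their exo transition states, and the endo ones are left out. In the calculation, going from the methyl member to the methoxycarbonyl member raises the barrier in electronic energy above the separated molecules at ωB97M-V/def2-TZVP//B3LYP-D3(BJ)/def2-SVP in the gas phase by 5.8 kcal/mol, from 19.4 kcal/mol to 25.2 kcal/mol.

Now the transition states, one member beside the other. By bond order is meant the Wiberg bond order in the IAO basis, by charge the IAO charge, at B3LYP-D3(BJ)/def2-SVP. The group stands on C3. The next bond to ask about is C3-O7. Has it come as far as C5-C8? At the transition state of the methyl member, C3-O7 is less advanced than C5-C8. And with the ester group? C5-C8 is further along than C3-O7 at the transition state of the methoxycarbonyl member. Setting the two members side by side, the two members are about the same in the share of its change in bond order that C5-C8 has made, the share of its change in bond order that C3-O7 has made, the charge on C5 and the charge on C8, all at the transition state. As for the place on the path, the transition state is central in both members.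

What differs sits on the two atoms of the new carbon-oxygen bond. At the carbon end, the charge on C3 at the transition state of the methoxycarbonyl member, 0.09 e, is more negative than that at the transition state of the methyl member, 0.16 e. At the oxygen end, the charge on O7 at the transition state of the methoxycarbonyl member, -0.48 e, is more positive than that at the transition state of the methyl member, -0.51 e.

The products are `CCC[C@@H:8]1[O:7][C@@:3]2(C)[CH:6]=[CH:2][C@@H:5]1C2` and `CCC[C@H:8]1[O:7][C@:3]2(C(=O)OC)[CH:6]=[CH:2][C@H:5]1C2`, each with C3 bonded to O7 and C5 bonded to C8. Where does each step end in energy? The reaction energy in electronic energy between the separate, relaxed molecules of the two sides at ωB97M-V/def2-TZVP//B3LYP-D3(BJ)/def2-SVP in the gas phase for the methyl member, -13.0 kcal/mol, is lower than that for the methoxycarbonyl member, -6.2 kcal/mol. Last, for the same two members, the barrier in electronic energy above the separated molecules at B3LYP-D3(BJ)/def2-SVP in the gas phase for the methoxycarbonyl member, 21.8 kcal/mol, is higher than that for the methyl member, 16.5 kcal/mol.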